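What happens to the bonds in the step `COC(=O)CS[C:7]([O:8][CH2:3][CH:1]=[CH2:2])=[S:6]>>COC(=O)CS[C:7](=[O:8])[S:6][CH2:2][CH:1]=[CH2:3]`, and how high is its barrier?

The ring in which the bonds change runs through six atoms: S6, C7, O8, C3, C1 and C2. In the reactant this chain is open at one place, between S6 and C2, and in the product it is open at another, between O8 and C3. The step drawn here, read from left to right, is a [3,3] rearrangement of an O-allylic thiono compound to the S-allylic thiolo compound, drawn as one step.

Reading the two structures side by side, S6-C2 forms and O8-C3 breaks. Around C7, the carbon-sulfur double bond of the reactant gives way to a carbon-oxygen double bond: C7-O8 rises to a double bond and S6-C7 drops to a single bond. At the other end of the chain, C1-C2 drops to a single bond and C3-C1 rises to a double bond. C3 and C2 each bear two hydrogens, C1 bears one, and the allyl unit carries no substituent. Outside the ring, C7 carries a second sulfur atom, and that sulfur leads through a methylene group to the ester group. This sulfur keeps both its bonds in the drawn step.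

Questions stay open from the drawing. How long are the two bonds at the saddle point? Which of them moves first? And where does that point lie between reactant and product?

The two ends of the path give the lengths for comparison: O8-C3 at 1.45 Å at the reactant end of the path and S6-C2 at 1.84 Å at the product end of the path. The saddle point itself has lengths of 2.68 Å for S6-C2 and 1.94 Å for O8-C3 at the transition state, and it comes with a single imaginary frequency of 342i cm-1. The six reacting atoms lie there as a boat.

The charges are IAO charges and the bond orders are of Wiberg's kind, in the IAO basis, at B3LYP-D3(BJ)/def2-SVP. How far has each bond come? S6-C2 stands at 26% of its change in bond order at the transition state, and O8-C3 stands at 56% of its change in bond order. Along the path S6-C2 lags behind O8-C3, with a synchronicity of 0.63 at the transition state. At C7, the optimised structure has a bond order of 1.43 for C7-O8 at the transition state and a bond order of 1.40 for S6-C7.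

What happens to the charge on O8, the atom that is losing its bond to C3? The reactant has a charge of -0.29 e on O8 at the reactant end of the path, and the saddle point has a charge of -0.39 e on O8 at the transition state.

Where does the saddle point lie on the way? The two forming and breaking bonds have made 41% of their change in bond order on average. In the calculation, the saddle point is central, and the path has a single stage.

What remains is the height of the climb and the place where the step ends. Unless the sentence names something else, read every energy as free energy (harmonic, 1 M) at ωB97M-V/def2-TZVP on geometries from B3LYP-D3(BJ)/def2-SVP in the gas phase and every barrier as measured from the minimum at the reactant end of the path. For the climb, the calculation gives a barrier of 28.2 kcal/mol in free energy (harmonic, 1 M) above the minimum at the reactant end of the path at ωB97M-V/def2-TZVP//B3LYP-D3(BJ)/def2-SVP in the gas phase. The step then ends with a reaction energy of -12.7 kcal/mol in free energy (harmonic, 1 M) between the minima at the two ends of the path at ωB97M-V/def2-TZVP//B3LYP-D3(BJ)/def2-SVP in the gas phase.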